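One group separates the two reactions under discussion: the formyl group of `C=CC(=C)C=O` is replaced by the cyano group of `C=CC(=C)C#N`, and the partner in both cases is `CC(=S)c1ccco1`. The change as drawn for the formyl member is `O=C[C:9]([CH:8]=[CH2:1])=[CH2:6].C[C:4](c1ccco1)=[S:3]>>C[C@@:4]1(c2ccco2)[CH2:1][CH:8]=[C:9](C=O)[CH2:6][S:3]1`. Two bonds form, C1-C4 and C6-S3, and they close a ring of six atoms. In the drawing, C4-S3 drops to a single bond, C9-C6 and C1-C8 drop to single bonds, and C8-C9 rises to a double bond.

The varied group stands on C9. That atom takes on no new bond partner itself, yet it is bonded directly to C6, one end of the new C6-S3 bond. C8 stands between C9 and C1, the diene end of the new C1-C4 bond. Three questions are open. What does the exchange of the group do to the barrier? Does the bond next to the group respond, or the one beyond C8? Where does each reaction end?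

Energies are given in electronic energy at ωB97M-V/def2-TZVP//B3LYP-D3(BJ)/def2-SVP in the gas phase and a barrier is counted from the separated molecules, unless something else is named. For the barrier, going from the cyano member to the formyl member lowers the barrier in electronic energy above the separated molecules at ωB97M-V/def2-TZVP//B3LYP-D3(BJ)/def2-SVP in the gas phase by 2.6 kcal/mol, from 13.4 kcal/mol to 10.8 kcal/mol.

The next place to look is the transition state of each member, where the reacting atoms form a ring of six atoms, exo in both cases. By bond order is meant the Wiberg bond order in the IAO basis, by charge the IAO charge, at B3LYP-D3(BJ)/def2-SVP. Which of the two new bonds has come further in each member? The question begins with the formyl group, and with C6-S3, the new bond next to C9: at the transition state of the formyl member, C6-S3 is further along than C1-C4. Turning to the cyano group, C6-S3 is further along than C1-C4 at the transition state of the cyano member. As for the position along the path, the transition state is central in both members. For the remaining features of the saddle points, the two members are about the same in the mean share of their change in bond order that the two forming bonds have made, the charge on C1, the charge on C6, the charge on C4, the charge on S3 and the synchronicity, all at the transition state.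

Where does each step end? For the products, the reaction energy in electronic energy between the separate, relaxed molecules of the two sides at ωB97M-V/def2-TZVP//B3LYP-D3(BJ)/def2-SVP in the gas phase for the formyl member, -41.4 kcal/mol, is lower than that for the cyano member, -38.1 kcal/mol. How far does the gap between the two barriers hang on the method? For comparison, the barrier in electronic energy above the separated molecules at B3LYP-D3(BJ)/def2-SVP in the gas phase for the cyano member, 5.2 kcal/mol, is higher than that for the formyl member, 3.0 kcal/mol.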